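One bond to make and one to break: in `CC/[C:3]([CH3:4])=[CH:7]/[CH:8]=[O:1]>>CC[C:3](=[CH2:4])/[CH:7]=[CH:8]\[OH:1]`, H4-O1 forms and H4-C4 breaks. H4 travels from the methyl carbon C4 to the carbonyl oxygen O1. The skeleton has to reorganise around that move: C4-C3 rises to a double bond, C3-C7 drops to a single bond, C7-C8 rises to a double bond and C8-O1 drops to a single bond.

That drawing is the ethyl member, which starts from `CC/[C:3]([CH3:4])=[CH:7]/[CH:8]=[O:1]`. The second member starts from `COc1ccc(/[C:3]([CH3:4])=[CH:7]/[CH:8]=[O:1])cc1`, the 4-methoxyphenyl member, and its hydrogen makes the identical trip. The one thing I have changed is the group on C3: ethyl in one, 4-methoxyphenyl in the other. C3 takes part in neither of the two drawn bonds to H4. It is bonded directly to C4, the carbon that gives up H4, and O1 sits three bonds away from it, through C7 and C8.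

What does swapping that group do to the barrier? And what do the two ends of the moving hydrogen look like at the transition state of each member?

Barriers are counted from the reactant at its lowest located minimum; unless something else is named they are given in electronic energy, in the gas phase, at ωB97M-V/def2-TZVP//B3LYP-D3(BJ)/def2-SVP. For this pair, going from the ethyl member to the 4-methoxyphenyl member lowers the barrier in electronic energy above the reactant at its lowest located minimum at ωB97M-V/def2-TZVP//B3LYP-D3(BJ)/def2-SVP in the gas phase by 2.4 kcal/mol, from 30.2 kcal/mol to 27.8 kcal/mol.

Now to the transition states. The charges are IAO charges and the bond orders are of Wiberg's kind, in the IAO basis, at B3LYP-D3(BJ)/def2-SVP. The varied group stands next to C4. The bond to look at is H4-C4, and then H4-O1. Which of the two has come further in each member? Looking at the saddle points, at the transition state of the ethyl member, H4-C4 and H4-O1 are about equally far along, and at the transition state of the 4-methoxyphenyl member, H4-C4 and H4-O1 are about equally far along. Set side by side, the two members are about the same in the H4-O1 distance, the H4-C4 distance, the charge on H4, the charge on C4 and the charge on O1, all at the transition state. Along the path, the transition state is central in both members.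

Where does the step end? The products are `[CH2:4]=[C:3](/[CH:7]=[CH:8]\[OH:1])CC` and `[CH2:4]=[C:3](/[CH:7]=[CH:8]\[OH:1])c1ccc(OC)cc1`, each with the former H4 on O1 and C4 as a methylene end. The reaction energy in electronic energy between the reactant and the product, each at its lowest located minimum at ωB97M-V/def2-TZVP//B3LYP-D3(BJ)/def2-SVP in the gas phase for the ethyl member, 9.3 kcal/mol, is higher than that for the 4-methoxyphenyl member, 7.7 kcal/mol.

I like to see a gap from a second method before I trust it. For the other pair of barriers, the barrier in electronic energy above the reactant at its lowest located minimum at B3LYP-D3(BJ)/def2-SVP in the gas phase for the ethyl member, 27.8 kcal/mol, is higher than that for the 4-methoxyphenyl member, 26.2 kcal/mol.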